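To the forecaster, the first thing to note in `c1ccc([C:8]#[N+:4][CH2-:5])cc1.FC[C:7]#[CH:6]>>FC[C:7]1=[CH:6][C:8](c2ccccc2)=[N:4][CH2:5]1` was a dipole of high reactivity toward even simple alkynes. As drawn, from left to right, this step is a 1,3-dipolar cycloaddition of a nitrile ylide to an alkyne. Partner A is `[CH2-:5][N+:4]#[C:8]c1ccccc1`, which bears N4, C5 and C8, and partner B is `[CH:6]#[C:7]CF`, which bears C6 and C7. In the drawing, the phenyl group stands on C8, N4 links C8 to the methylene end C5, and the fluoromethyl group stands on C7. The bonds C8-C6 and C5-C7 form, and C6-C7 and C8-N4 each drop to a double bond. The product is a five-membered ring.

The forecaster reasoned that the occupied orbital of the dipole would be concentrated on C5 (probably a mistake, as in such a nitrile ylide it is usually largest on the nitrile carbon, C8) and would donate into the empty orbital of the alkyne. The forecaster assumed that the fluoromethyl group would make the alkyne mildly poor in electrons. It concluded that C5-C7 should be the leading bond. On the same probably mistaken picture of the dipole, the forecaster thought C8 less nucleophilic beside its phenyl group, and it expected C8-C6 to lag and stay noticeably longer. From that reactivity the forecaster inferred a figure for the barrier above the complex of the two partners. The forecaster reasoned that a strongly exothermic step should pass through an early transition state with both forming bonds still long. It expected a definite length for each of them, with C5-C7 the shorter of the two.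

Turning from the drawing to the computed path, the saddle point has a single imaginary frequency of 265i cm-1, and the path has a single stage. The optimised structure has C8-C6 measuring 2.40 Å at the transition state; the forecast of 2.55 Å for C8-C6 is 0.15 Å longer than the calculated value and counts as a hit. At the methylene end of the dipole, the same structure shows C5-C7 measuring 2.62 Å. The forecast of 2.25 Å for C5-C7 is 0.37 Å shorter than the calculated value. The guess that C5-C7 would be the shorter forming bond, and C8-C6 the longer, does not hold. For comparison, the closed ring has C8-C6 measuring 1.48 Å at the product end of the path and C5-C7 measuring 1.51 Å.

Bond orders are Wiberg bond orders in the IAO basis and charges are IAO charges, at B3LYP-D3(BJ)/def2-SVP. How far have the bonds come at the saddle point? The new contacts carry a bond order of 0.22 for C8-C6 at the transition state and a bond order of 0.17 for C5-C7. Within the partners, the same structure shows a bond order of 2.64 for C6-C7 and a bond order of 1.48 for C5-N4. Expressed as progress, C8-C6 stands at 19% of its change in bond order, and C5-C7 stands at 16% of its change in bond order. The two forming bonds have made 17% of their change in bond order on average, with a synchronicity of 0.91 at the transition state. As to where the saddle point lies on the path, the blind forecast that the transition state would be early holds: the transition state is early.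

The course of the two new bonds is simple to state: along the path C8-C6 and C5-C7 change together. For the motion over the saddle point, of the stretching of the two forming bonds in the imaginary mode, C8-C6 makes up 36%, and of the stretching of the two forming bonds in the imaginary mode, C5-C7 makes up 64%. Electrons also pass between the molecules at this point: partner A has given up 0.13 e of charge at the transition state, and partner B has taken up 0.13 e of charge at the transition state. On the frontier orbitals of the isolated partners, the gap from the HOMO of partner B to the LUMO of partner A at B3LYP-D3(BJ)/def2-SVP, 6.2 eV, is larger than the gap from the HOMO of partner A to the LUMO of partner B at B3LYP-D3(BJ)/def2-SVP, 5.6 eV.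

The energies come next. Unless something else is named, an energy here is an electronic energy at ωB97M-V/def2-TZVP on geometries from B3LYP-D3(BJ)/def2-SVP in the gas phase and a barrier is counted from the complex of the two partners. The step as a whole carries a -96.3 kcal/mol reaction energy between the minima at the two ends of the path, in electronic energy at ωB97M-V/def2-TZVP//B3LYP-D3(BJ)/def2-SVP in the gas phase. Reaching the saddle point costs each partner a change of shape, and the electronic distortion energy of partner A at B3LYP-D3(BJ)/def2-SVP in the gas phase, 8.3 kcal/mol, is larger than that of partner B, 5.5 kcal/mol. The deformed pair meets with an electronic interaction energy of -11.1 kcal/mol between the two distorted partners at the transition state at B3LYP-D3(BJ)/def2-SVP in the gas phase.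

There remains the height of the barrier itself. Keeping the structures of the saddle point and of the minima on both sides as B3LYP-D3(BJ)/def2-SVP gave them, the barrier in electronic energy above the complex of the two partners in the gas phase is 6.0 kcal/mol at B3LYP-D3(BJ)/def2-SVP, 6.9 kcal/mol at M06-2X/6-31G(d), 5.2 kcal/mol at PBE0-D3(BJ)/def2-TZVP, 8.4 kcal/mol at ωB97X-D/6-311+G(d,p) and 8.0 kcal/mol at ωB97M-V/def2-TZVP. The blind forecast of 11.0 kcal/mol for the barrier in electronic energy above the complex of the two partners at ωB97M-V/def2-TZVP//B3LYP-D3(BJ)/def2-SVP in the gas phase lies 3.0 kcal/mol over the calculated value.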